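`CC(=O)/[CH:8]=[CH:7]/[CH:3]=[CH2:4].COC(=O)OC[CH:1]=[O:6]`

Two bonds have to be made here, C4-C1 and C8-O6, in `CC(=O)/[CH:8]=[CH:7]/[CH:3]=[CH2:4].COC(=O)OC[CH:1]=[O:6]>>COC(=O)OC[C@H:1]1[CH2:4][CH:3]=[CH:7][C@H:8](C(C)=O)[O:6]1`. The carbonyl bond C1-O6 drops to a single bond, C4-C3 and C7-C8 each drop to a single bond, and C3-C7 rises to a double bond. The atoms C1, C4, C3, C7, C8 and O6 end up as one ring of six in the product, with the acetyl group on C8 and the side chain carrying the carbonate on C1.

The step drawn here, read from left to right, is a hetero-Diels-Alder reaction of a diene with a heterodienophile.

The saddle point and the minima on both sides were optimised at B3LYP-D3(BJ)/def2-SVP, in gas phase, and every other level here is a single point on those geometries. At that saddle point the reacting atoms form a ring of six atoms, in the exo form, with the acetyl carbonyl group s-trans to the C7-C8 double bond. A chemist handed a barrier for this step has a few plain questions. What does going from the geometry's own level to another level do to the number? How high is the barrier at each level? And what becomes of the reaction energy?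

The level is B3LYP-D3(BJ)/def2-SVP in the gas phase, the energies are given in electronic energy and a barrier is counted from the separated molecules, unless something else is named.

Take the shifts one level at a time, and leave the heights for afterwards. The first single point to look at is B3LYP/6-31G(d): with B3LYP-D3(BJ)/def2-SVP as the reference, B3LYP/6-31G(d)//B3LYP-D3(BJ)/def2-SVP gives a barrier, counted from the separated molecules, that is 10.9 kcal/mol higher, in electronic energy in the gas phase. Next comes B3LYP/def2-SVP: with B3LYP-D3(BJ)/def2-SVP as the reference, B3LYP/def2-SVP//B3LYP-D3(BJ)/def2-SVP gives a barrier, counted from the separated molecules, that is 10.9 kcal/mol higher, in electronic energy in the gas phase. Then there is B3LYP-D3(BJ)/def2-TZVP: with B3LYP-D3(BJ)/def2-SVP as the reference, B3LYP-D3(BJ)/def2-TZVP//B3LYP-D3(BJ)/def2-SVP gives a barrier, counted from the separated molecules, that is 6.5 kcal/mol higher, in electronic energy in the gas phase. The last single point is M06-2X/def2-TZVP: with B3LYP-D3(BJ)/def2-SVP as the reference, M06-2X/def2-TZVP//B3LYP-D3(BJ)/def2-SVP gives a barrier, counted from the separated molecules, that is 8.1 kcal/mol higher, in electronic energy in the gas phase.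

Now the heights, in the same order of levels, starting from the reference. The geometry's own level has a barrier that comes to 17.0 kcal/mol in electronic energy above the separated molecules at B3LYP-D3(BJ)/def2-SVP in the gas phase. The first single point gives a barrier that comes to 27.9 kcal/mol in electronic energy above the separated molecules at B3LYP/6-31G(d)//B3LYP-D3(BJ)/def2-SVP in the gas phase. The second gives a barrier that comes to 27.9 kcal/mol in electronic energy above the separated molecules at B3LYP/def2-SVP//B3LYP-D3(BJ)/def2-SVP in the gas phase. The third single point delivers a barrier that comes to 23.5 kcal/mol in electronic energy above the separated molecules at B3LYP-D3(BJ)/def2-TZVP//B3LYP-D3(BJ)/def2-SVP in the gas phase. The calculation ends the series with a barrier that comes to 25.1 kcal/mol in electronic energy above the separated molecules at M06-2X/def2-TZVP//B3LYP-D3(BJ)/def2-SVP in the gas phase.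

That leaves the other end of the path: what separates the ring from the two starting molecules at each level? The reference level has a reaction energy of -26.6 kcal/mol in electronic energy between the separate, relaxed molecules of the two sides at B3LYP-D3(BJ)/def2-SVP in the gas phase. The first single point gives a reaction energy of -17.0 kcal/mol in electronic energy between the separate, relaxed molecules of the two sides at B3LYP/6-31G(d)//B3LYP-D3(BJ)/def2-SVP in the gas phase. The second gives a reaction energy of -18.1 kcal/mol in electronic energy between the separate, relaxed molecules of the two sides at B3LYP/def2-SVP//B3LYP-D3(BJ)/def2-SVP in the gas phase. The third delivers a reaction energy of -18.4 kcal/mol in electronic energy between the separate, relaxed molecules of the two sides at B3LYP-D3(BJ)/def2-TZVP//B3LYP-D3(BJ)/def2-SVP in the gas phase. The series closes with a reaction energy of -27.1 kcal/mol in electronic energy between the separate, relaxed molecules of the two sides at M06-2X/def2-TZVP//B3LYP-D3(BJ)/def2-SVP in the gas phase.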